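Study note on one step, reaction as drawn: `c1c2C(C=C([C@H](O)[CH:9]=[CH2:2])C(=O)c2ccc1)=O.[O-:6][N+:8]#[C:7]c1ccc(F)cc1>>c1cc([C:7]2=[N:8][O:6][C@@H:9]([CH2:2]2)[C@H](C2C(=O)c3c(C(C=2)=O)cccc3)O)ccc1F`

Seeing these structures, the forecaster thought that both new bonds would form in one step, but at unequal rates.

For my own reference when I reread this: in the reactants C2 and C9 are the two carbons of the vinyl group, C9 carries the carbinol carbon, and C7, N8 and O6 make up the nitrile oxide unit. In the product C2-C7 and C9-O6 are new bonds, and C7 bears the fluorophenyl ring.

The forecaster reasoned that C2-C7 should get ahead of C9-O6, since the largest orbital coefficients should sit on C2 and C7 and C2 would carry no substituent. It therefore expected C2-C7 to be the shorter of the two distances at the saddle point. The forecaster judged that the carbinol carbon would keep the quinone out of conjugation with the alkene. It thought the ring and the hydroxy group should act only through a mild inductive withdrawal. It also thought the para fluorine should have only a small effect.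

For the height of the barrier, the forecaster reasoned that the linear nitrile oxide would have to bend, and it thought this should cost energy. It assumed that a strongly exothermic step would keep that cost in check. The forecaster reasoned that any attractive contact should lower a barrier counted from separated molecules in the gas phase. It thought the hydroxy group should reach toward the negative oxygen, and it thought the aryl ring and the quinone should add contact of their own. It expected these contacts to take something off the value for a plain addition of this kind.

Now the calculation. This is a cycloaddition of a nitrile oxide to a terminal alkene. The neural network potential OrbMol v2 yielded the geometries and energies. The potential imitates ωB97M-V with def2-TZVPD. Energies and geometries both include a correction from a small network trained on like steps at the potential's target DFT level. The zero is the isolated molecules, in gas-phase electronic energy.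

For the whole step the calculation finds a reaction energy of -53.1 kcal/mol between the separated, relaxed molecules of both sides. The climb comes out as a barrier of 9.1 kcal/mol. The blind guess of 9.0 kcal/mol for the barrier lay 0.1 kcal/mol too low. The path was traced from one starting conformer.

Next, the geometry. GFN2-xTB supplied both the charges and the Wiberg bond orders. The two new bonds show C2-C7 with a bond order of 0.27 at the transition state and C9-O6 with a bond order of 0.18. Alongside them stand C2-C9 with a bond order of 1.69, C7-N8 with a bond order of 2.06 and N8-O6 with a bond order of 1.36.

The product has C2-C7 of length 1.51 Å at the product end of the path and a C9-O6 distance of 1.44 Å at the product end of the path. For the carbon-carbon bond, the computed saddle point has C2-C7 of length 2.17 Å at the saddle. The guess of 2.25 Å for C2-C7 lay 0.08 Å too long. On the carbon-oxygen side, the computed geometry has C9-O6 of length 2.30 Å at the saddle. The guess of 2.42 Å for C9-O6 was 0.12 Å too long. A hydrogen bond that is not drawn joins a hydroxyl hydrogen to O6 at all three points.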